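`C[C:7](C)=[S+:6][O-:4].C[C:1]#[C:8]c1cccc(Cl)c1`

Five atoms make up the ring at the saddle point of this step: C7, S6, O4, C8 and C1. A sceptic wants the structures on the table at once, so here is the reaction as drawn: `C[C:7](C)=[S+:6][O-:4].C[C:1]#[C:8]c1cccc(Cl)c1>>C[C:7]1(C)[S:6][O:4][C:8](c2cccc(Cl)c2)=[C:1]1C`. The step drawn here, read from left to right, is a 1,3-dipolar cycloaddition of a sulfine (a thiocarbonyl oxide) to an alkyne.

What can be read off the drawing? C7 carries two methyl groups and is doubly bonded to S6, which bears the formal positive charge. O4 sits on S6 and bears the formal negative charge. C1 and C8 are the alkyne carbons: C1 holds a methyl group, C8 the chlorophenyl ring. Two bonds form, C7-C1 and O4-C8. C7-S6 drops to a single bond, and C1-C8 is drawn triple on the left and double on the right.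

Where were these structures found? The saddle point and the minima on both sides were optimised at B3LYP-D3(BJ)/def2-SVP, and every other level here is a single point on those geometries. Two questions stay open. What does a change of level do to the barrier? And how high is the barrier at each level?

Energies are given in electronic energy at B3LYP-D3(BJ)/def2-SVP in the gas phase, unless something else is named, and a barrier is counted from the separated molecules.

Take the shifts before any barrier. The test begins with a level that keeps the basis set of the optimisation: going from B3LYP-D3(BJ)/def2-SVP to B3LYP/def2-SVP//B3LYP-D3(BJ)/def2-SVP, in electronic energy in the gas phase, raises the barrier, counted from the separated molecules, by 10.4 kcal/mol. A sceptic then changes the basis set, and going from B3LYP-D3(BJ)/def2-SVP to B3LYP/6-31G(d)//B3LYP-D3(BJ)/def2-SVP, in electronic energy in the gas phase, raises the barrier, counted from the separated molecules, by 9.9 kcal/mol (this shift includes the effect of dropping the dispersion correction). The last test brings in another functional and another basis set: going from B3LYP-D3(BJ)/def2-SVP to M06-2X/6-311+G(d,p)//B3LYP-D3(BJ)/def2-SVP, in electronic energy in the gas phase, raises the barrier, counted from the separated molecules, by 5.2 kcal/mol.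

Now the heights themselves, each with its level named. The starting point is a barrier in electronic energy above the separated molecules at B3LYP-D3(BJ)/def2-SVP in the gas phase that comes to 16.4 kcal/mol. Beside it stands a barrier in electronic energy above the separated molecules at B3LYP/def2-SVP//B3LYP-D3(BJ)/def2-SVP in the gas phase that comes to 26.8 kcal/mol. The next entry is a barrier in electronic energy above the separated molecules at B3LYP/6-31G(d)//B3LYP-D3(BJ)/def2-SVP in the gas phase that comes to 26.3 kcal/mol. The calculation closes this line with a barrier in electronic energy above the separated molecules at M06-2X/6-311+G(d,p)//B3LYP-D3(BJ)/def2-SVP in the gas phase that comes to 21.6 kcal/mol.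

The product side needs the same check, since a barrier says nothing about it. What is the energy of the whole step at each level? The optimisation's own level has a -54.6 kcal/mol reaction energy in electronic energy between the separate, relaxed molecules of the two sides at B3LYP-D3(BJ)/def2-SVP in the gas phase. Next comes a -44.4 kcal/mol reaction energy in electronic energy between the separate, relaxed molecules of the two sides at B3LYP/def2-SVP//B3LYP-D3(BJ)/def2-SVP in the gas phase. After that stands a -43.5 kcal/mol reaction energy in electronic energy between the separate, relaxed molecules of the two sides at B3LYP/6-31G(d)//B3LYP-D3(BJ)/def2-SVP in the gas phase. The remaining level has a -54.2 kcal/mol reaction energy in electronic energy between the separate, relaxed molecules of the two sides at M06-2X/6-311+G(d,p)//B3LYP-D3(BJ)/def2-SVP in the gas phase. Outside that comparison, ωB97M-V/def2-TZVP, which benchmarks usually find more accurate, gives this step a barrier of 26.3 kcal/mol and a reaction energy of -45.0 kcal/mol on the same geometries.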